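In `COC(=O)[N-:6]/[N+:3](C)=[N:7]/C.CC(=O)O[CH:4]=[CH2:5]>>COC(=O)[N:6]1[N:3](C)[N:7](C)[C@@H:4](OC(C)=O)[CH2:5]1`, which bonds have to be made and broken at N6, N3, N7, C4 and C5?

As drawn, from left to right, this step is a 1,3-dipolar cycloaddition of an azimine to an alkene.

Two bonds have to be made: N7-C4 and N6-C5. No bond in the drawing is broken outright. N7-N3 drops to a single bond, and C4-C5 drops to a single bond. N3-N6 is drawn as a single bond on both sides of the arrow.

Now look at the atoms that carry these bonds. The left-hand molecule is an open chain of three nitrogens, with N3 in the middle. N3 bears a methyl group and carries the formal positive charge. N6, at one end, carries the formal negative charge and bears a methoxycarbonyl group, whose carbonyl carbon is bonded directly to N6. N7, at the other end, bears a methyl group and is joined to N3 by the double bond.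

The partner is vinyl acetate. C5 is its methylene end, with two hydrogens. C4 bears one hydrogen and the oxygen of the acetate group. The new bonds join the ends of the nitrogen chain to the two alkene carbons: N7 bonds to the carbon with the acetate group, and N6 bonds to the methylene carbon.

The product has a new saturated ring of five members, with its three nitrogens in a row and no formal charges. In it, N6 keeps the methoxycarbonyl group, N3 and N7 keep their methyl groups, and C4, drawn as a stereocentre, keeps the acetate group and its hydrogen.

On geometries from B3LYP-D3(BJ)/def2-SVP throughout: electronic energies in the gas phase, with barriers from the separated molecules. 2.3 kcal/mol at B3LYP-D3(BJ)/def2-SVP, 8.6 kcal/mol at B3LYP-D3(BJ)/def2-TZVP: this step's barrier moves by +6.3 kcal/mol between the two. Among the 162 steps of its class computed alike the median move is +6.4 kcal/mol; between +4.5 kcal/mol and +7.8 kcal/mol lie eight of ten: this step lies inside that span. What to allow for on a next step of this class computed alike: 1.9 kcal/mol around the barrier at B3LYP-D3(BJ)/def2-SVP with the class's median added, as in eight of ten or more of these steps. For this step too the sum came within the allowance: 8.7 kcal/mol, 0.1 kcal/mol from its barrier at B3LYP-D3(BJ)/def2-TZVP; taken as it is, the barrier at B3LYP-D3(BJ)/def2-SVP misses that at B3LYP-D3(BJ)/def2-TZVP by 6.3 kcal/mol; this step is itself among the 162 steps counted.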